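The forecaster had the drawn structures, the list of bonds that change, and the level and medium of the calculation; it had no number from the calculation itself. The reactant is `[H]/N=C(\C)[C:1](=O)[C:2](=[O:8])[NH:7]O`, and the products are `[O+:8]#[C-:2]` and `[H]/N=C(\C)[C:1](=O)[NH:7]O`. In the reactant, C2 stands between C1 and N7 and bears O8. In the products, C2 and O8 make up a molecule of their own, and N7 is bonded directly to C1. Three changes are therefore required between the two drawings: N7-C1 forms, C2-C1 breaks, and N7-C2 breaks. The three reacting atoms C1, C2 and N7 form a ring of three at the transition state.

The forecaster pictured N7 bridging the two carbon atoms at the saddle point. It reasoned that the lone pair on nitrogen would have to reach for C1 while the amide conjugation with C2 was given up. The forecaster judged extrusions of this kind to be intrinsically costly, and it expected a high barrier on that ground. It thought that the hydroxyl group on nitrogen would weaken the nucleophile and add somewhat to the cost. The forecaster argued that the triple bond of the departing fragment would develop only beyond the saddle point, so that its stabilisation should do nothing much for the barrier. On geometry, the forecaster assumed that the bridging nitrogen would sit roughly symmetrically between the carbons. It nevertheless expected the new bond to C1 to be clearly longer than the stretched bond to C2. From that bridging arrangement the forecaster concluded that the transition state should be central.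

The geometry of the saddle point comes next. The calculation gives 1.66 Å for N7-C1 and 1.81 Å for C2-C1 and 1.64 Å for N7-C2 at the transition state. For what these distances mean in bonding terms a definition is needed: by bond order is meant the Wiberg bond order in the IAO basis, by charge the IAO charge, at B3LYP-D3(BJ)/def2-SVP on the data set's geometries. With that definition the calculation gives N7-C1 with a bond order of 0.65 at the transition state, C2-C1 with a bond order of 0.53 and N7-C2 with a bond order of 0.70. The carbon-oxygen bond of the departing fragment appears as C2-O8 with a bond order of 2.09. On how far each bond has come: N7-C1 has made 52% of its change in bond order, C2-C1 has made 39% of its change in bond order, and N7-C2 has made 44% of its change in bond order. As a single figure, the three forming and breaking bonds have made 45% of their change in bond order on average.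

The energies need their convention stated: what follows is electronic energy at B3LYP-D3/TZVP in the gas phase wherever nothing else is named, with each barrier counted from the reactant as the data set optimised it on its own. The energies are the RGD1 data set's own, at B3LYP-D3/TZVP; the set assigned the saddle point to this reaction with a trained classifier and reports no path followed from it at a DFT level; bond orders and charges are ours, at B3LYP-D3(BJ)/def2-SVP on the data set's geometries. The calculation gives a barrier of 58.2 kcal/mol in electronic energy at B3LYP-D3/TZVP in the gas phase (above the reactant as the data set optimised it on its own). Between the two sides it gives a reaction energy of 0.5 kcal/mol in electronic energy at B3LYP-D3/TZVP in the gas phase (between the molecules of the two sides, each as the data set optimised it on its own). For the back reaction, in which the two products combine, it gives a 57.8 kcal/mol reverse barrier in electronic energy at B3LYP-D3/TZVP in the gas phase (above the separate products, each as the data set optimised it on its own).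

The verdicts can now be taken item by item. On the height of the saddle point: the blind forecast of 52.0 kcal/mol for the barrier in electronic energy at B3LYP-D3/TZVP in the gas phase (above the reactant as the data set optimised it on its own) came out 6.2 kcal/mol too low. On the forming bond: the blind forecast of 1.95 Å for N7-C1 at the transition state came out 0.29 Å too long. On the breaking bond to nitrogen: the forecast of 1.55 Å for N7-C2 came out 0.09 Å too short, which counts as a hit. On the position of the saddle point between the two sides: the blind forecast that the transition state would be central holds: the saddle point is central.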